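`c1cc([CH:9]2[CH:8]=[CH:1][CH2:10][CH:6]=[CH:3]2)ccn1>>c1cc(-[c:9]2[cH:8][cH:1][cH:10][cH:6][cH:3]2)ccn1.[H][H]`

`c1coc([CH:9]2[CH:8]=[CH:1][CH2:10][CH:6]=[CH:3]2)c1>>c1coc(-[c:9]2[cH:8][cH:1][cH:10][cH:6][cH:3]2)c1.[H][H]`

The pair shown is made of two reactions of a single class: each time, from left to right as drawn, a loss of dihydrogen from a cyclohexa-1,4-diene to an arene.

The 4-pyridyl member and the 2-furyl member share one six-membered carbon ring on the left-hand side, with double bonds at C8-C1 and C6-C3 and saturated carbons at C9 and C10. C9 carries H9 and the varied group; C10 carries H10 and a second hydrogen. The right-hand side of each member holds two molecules: dihydrogen and an arene that bears the varied group. The new bond H9-H10 stands on the right-hand side, and H9-C9 and C10-H10 are gone. Within the ring, C9-C8, C9-C3, C1-C10 and C10-C6 gain double-bond character, and C8-C1 and C6-C3, drawn double on the left, become ring bonds of the arene. The one group changed is the one on C9: in the 4-pyridyl member a six-membered ring joined through the carbon across from its nitrogen, in the 2-furyl member a five-membered ring joined through a carbon next to its oxygen. On both sides this group stands on C9, itself an atom whose bonds change. The group stands apart from C10: C8 and C1 lie between them on one way round the ring, C3 and C6 on the other.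

One definition serves both members: right-hand side less left-hand side, taken between the separate, relaxed molecules of the two sides; the same structures, those optimised at B3LYP-D3(BJ)/def2-SVP, are used at both levels; a difference of 1.0 kcal/mol or less is too close to call; above that, the lower reaction energy is the more negative or less positive one; what is compared throughout is the electronic reaction energy in the gas phase. The reaction energies at M06-2X/def2-TZVP are -3.6 kcal/mol (the 4-pyridyl member) and -5.3 kcal/mol (the 2-furyl member): a difference of 1.7 kcal/mol, and the 2-furyl member lies lower. For the reaction energy at ωB97M-V/def2-TZVP the calculation returns -1.7 kcal/mol for the 4-pyridyl member and -3.0 kcal/mol for the 2-furyl member: the 2-furyl member is lower in reaction energy by 1.3 kcal/mol. On paper, the 2-furyl member's reaction forwards and the 4-pyridyl member's backwards add up to an exchange, whose energy is the 2-furyl member's reaction energy less the 4-pyridyl member's. On going from M06-2X/def2-TZVP to ωB97M-V/def2-TZVP the reaction energy of the 4-pyridyl member shifts by +1.9 kcal/mol, the one of the 2-furyl member by +2.3 kcal/mol; with its sign, the difference is -1.7 kcal/mol before and -1.3 kcal/mol after the change, 0.4 kcal/mol apart. From 71 reactions of this class 107 pairs were formed and counted: signs aside, the median is 1.5 kcal/mol for a reaction energy's shift and 0.1 kcal/mol for a difference's change, and 0.2 kcal/mol bounds the change in eight pairs out of ten; a lower member can be named at M06-2X/def2-TZVP in 45 pairs: at ωB97M-V/def2-TZVP the same member is lower in 43, the other in none, and the call is too close in 2; the pairs counted for the class include this pair. Looking ahead to the next pair of this class, the difference at ωB97M-V/def2-TZVP can be put equal to the one at M06-2X/def2-TZVP, a rule that is off by 0.2 kcal/mol or less eight times out of ten; the ranking is kept in 43 of 45 ranked pairs; a difference changes by 0.1 kcal/mol in the median, a reaction energy on its own shifts by 1.5 kcal/mol: at least twice as much; what is measured is the change of level, not the error of either level. Held against that rule, this pair's difference changes by 0.4 kcal/mol, outside the rule's 0.2 kcal/mol; and the 2-furyl member keeps the lower reaction energy from M06-2X/def2-TZVP to ωB97M-V/def2-TZVP.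

How often such an estimate holds was counted on some computed cases of the class; for further cases it may hold less often.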